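The bonds that have to be made and broken in `C[Si](C)(C)C[C:7]1=[CH:9][O:5][C:4]1(C)C>>C[Si](C)(C)C[C:7](=[C:4](C)C)[CH:9]=[O:5]` lie among the labelled atoms C4, O5, C7 and C9. O5-C4 breaks and the ring opens, C9-C7 drops to a single bond, O5-C9 rises to a double bond, and C7-C4 rises to a double bond. No pair of atoms that stood apart becomes bonded: each new double bond grows over a link the reactant already has. The reactant is a four-membered ring of three carbons and one oxygen, with one carbon-carbon double bond inside the ring. C7 and C9 carry that double bond, O5 stands between C9 and C4, and C4 is a saturated carbon joined to C7. C4 bears two methyl groups. C7 bears a trimethylsilylmethyl group, whose methylene carbon links C7 to the silicon atom. C9 bears one hydrogen. The product is an open-chain aldehyde with C9 as its carbonyl carbon, and C4 is now an alkene carbon.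

The numbers of 58 reactions of our own computing, each, as drawn, a four-electron ring opening of a 2H-oxete, stand together on a card (a summary in numbers, counted over reactions of one class) of this reaction's class; they all start from 2H-oxete, 3-methyl-2H-oxete, or a 2,2-dimethyl-2H-oxete with a group at position 3. At ωB97M-V/def2-TZVP//B3LYP-D3(BJ)/def2-SVP in the gas phase, all energies are electronic; a barrier counts from the minimum at the reactant end of the path. The card's barriers: median 27.9 kcal/mol; eight in ten from 25.6 kcal/mol to 30.1 kcal/mol. On its own members, one left out at a time, the card's estimate errs by 1.4 kcal/mol on the mean and stays within two kcal/mol for 76% of them. Without this reaction in the count the card's median, its estimate, is 27.9 kcal/mol. The barrier that the calculation finds for this reaction is 29.6 kcal/mol. Among the card's barriers this one lies inside the span that holds eight of ten. At 1.7 kcal/mol too low, the estimate's miss is about as large as the card's mean error of 1.4 kcal/mol. At the saddle point, the card has O5-C4 between 2.06 Å and 2.12 Å in eight of ten reactions and estimates 2.09 Å; calculated: 2.06 Å.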